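`CC(C)(C)C1([S@@H+:2][SiH2-:4])CC1>>CC(C)(C)C1([S:2][SiH3:4])CC1`

`Clc1cccc(C2([S@@H+:2][SiH2-:4])CC2)c1>>Clc1cccc(C2([S:2][SiH3:4])CC2)c1`

The two reactions drawn here belong to one class: read from left to right, each is a shift of a hydrogen from sulfur to silicon in the Lewis adduct of a silylene with a single thiol molecule, the second half of the insertion into the S-H bond, computed in the gas phase.

Only one change between the two structures: the group on the cyclopropane carbon that holds sulfur. The tert-butyl member has a tert-butyl group there, and the 3-chlorophenyl member has a 3-chlorophenyl group there, a benzene ring with chlorine meta to its link to the cyclopropane. Everything else in the two reactants is drawn alike. Each has a three-membered carbon ring, and one ring carbon is quaternary, bearing the varied group and S2. S2 has a formal plus charge and carries H2 and Si4. Si4 has a formal minus charge and carries two hydrogens of its own. Reacting atoms in both members: S2, H2 and Si4. The S2-H2 bond breaks and the Si4-H2 bond forms. Note for later: the varied group touches none of these three atoms. It sits on the ring carbon next to S2, and the chlorine of the 3-chlorophenyl member is further off. Products: neutral silyl sulfides with no formal charges left. S2 has the ring carbon and Si4 as its neighbours, and Si4 carries three hydrogens.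

Both media use one set of geometries, optimised in the gas phase; the two barriers have the same kind of zero: the reactant at its lowest located minimum; all barriers here are electronic energies from one level, B3LYP-D3(BJ)/def2-SVP; a gap is called only where it is larger than 1.0 kcal/mol.

In the gas phase, the tert-butyl member has a barrier of 17.5 kcal/mol and the 3-chlorophenyl member one of 15.1 kcal/mol; the 3-chlorophenyl member's is the lower by 2.4 kcal/mol.

The tert-butyl member's barrier stands at 19.4 kcal/mol and the 3-chlorophenyl member's at 17.2 kcal/mol in a conductor-like polarizable continuum model of toluene; between the two lies a gap of 2.2 kcal/mol, the 3-chlorophenyl member being the lower.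

Set against the gas phase, the conductor-like model of toluene moves the tert-butyl member's barrier by +1.9 kcal/mol and the 3-chlorophenyl member's by +2.1 kcal/mol: the gap (the 3-chlorophenyl member's barrier less the tert-butyl member's) goes from -2.4 kcal/mol to -2.2 kcal/mol and so moves by 0.2 kcal/mol.

Taking the counted pairs of the class together, 123 pairs of 117 reactions, a single barrier moves by a median of 2.1 kcal/mol, the gap of a pair by a median of 0.2 kcal/mol, signs left aside; eight of ten gaps stay within 0.4 kcal/mol; of the 50 pairs whose gap is called in the gas phase, the order in the conductor-like model of toluene is the same in 43, the reverse in none and too close to call in 7; this pair is one of those counted.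

With a further pair of the class in view, the gap in the gas phase stands for the gap in the conductor-like model of toluene, give or take 0.4 kcal/mol in eight cases of ten; a barrier by itself moves by 2.1 kcal/mol in the median, at least twice as far as a gap (0.2 kcal/mol); none of these numbers says how accurate the continuum model is.

Worked on this pair: a move of 0.2 kcal/mol, within the allowance of 0.4 kcal/mol; the pair's order holds: the 3-chlorophenyl member has the lower barrier in the gas phase and in the conductor-like model of toluene.

How often such an estimate holds was counted on some computed cases of the class; for further cases it may hold less often.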